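`[F:4][C:8](F)([c:6]1[c:11]([cH:2]cc(c1C)NC(=O)c1oc(cc1)[N+]([O-])=O)-[c:3]1[cH:9]nc2[n:7]1[cH:5]cc(OC)c2)F`

This molecule has a fused bicycle, a six-membered ring carrying a methoxy group and sharing an edge with a five-membered ring, with N7 at the fusion. A single bond runs from C3 of the five-membered ring to C11 of a benzene ring, and that benzene ring also carries a methyl group and an amide nitrogen leading out to a nitrofuran.

`[F:4][C:8](F)([c:6]1[c:11]([cH:2]cc(c1C)NC(=O)c1oc(cc1)[N+]([O-])=O)-[c:3]1[cH:9]nc2[n:7]1[cH:5]cc(OC)c2)F`

The moving part reads straight off the labels: C3-C11. The motion is a turn around the bond that joins two aromatic rings, through the plane. Around C3-C11, C9 bears a hydrogen, N7 belongs to a fused ring, C2 bears a hydrogen and C6 bears a trifluoromethyl group. Both energies and geometries were obtained with OrbMol v2 (a neural network potential).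

The forecaster looked at the drawing and judged the flat form to be the less crowded of the available flat arrangements, though still strained on both edges. On one edge the trifluoromethyl group on C6 pressed against C9 and H9, and the methyl group beside it buttressed that group, leaving it free only to spin and offer a fluorine such as F4 towards H9. On the other edge H5, on the ring carbon next to N7, pointed at H2 on C2, a real hydrogen–hydrogen clash softened only by the outward splay of the five-membered ring. With both edges in trouble at once, the forecaster reasoned, the bond could not bend away from either, and the strain would add up. Conjugation between the electron-rich five-membered ring and the benzene ring offered some compensation at the flat form, yet the twisted minimum kept part of it anyway, and the amide, nitrofuran and methoxy groups looked too remote to matter much. The forecaster therefore pictured a strongly twisted start, short of perpendicular on account of the small hydrogen side, and a barrier above that of a singly substituted ring pair but well short of a locked axis.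

Time to check that against the calculation. The potential approximates ωB97M-V in def2-TZVPD. In the flat form N7 lines up with C2, and C9 with C6. The scale is gas-phase electronic energy, from the starting minimum. The computation yields a barrier of 15.4 kcal/mol. A single initial conformer underlies the barrier. The guess for the barrier, 11.0 kcal/mol, was 4.4 kcal/mol too low. The end lies 2.9 kcal/mol above the start, which leaves 12.5 kcal/mol for the reverse step.

Then the geometry, point by point. The angle between the two ring planes goes from about 60° in the starting form to 3° at the top of the barrier and to about 85° in the final form. On the twist at the start the forecaster said 65°, which is about 5° too wide. The dihedral angle N7-C3-C11-C6 measures 174° at the top of the barrier.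

Label check for the edges: H5 sits on the ring carbon beside N7, H2 on C2, H9 on C9. Where N7 passes C2, H5···H2 closes to 1.68 Å at the top of the barrier. Where C9 passes C6, the nearest approach is H9···F4 at 2.23 Å. C8 is the carbon of the trifluoromethyl group, and F4 is the fluorine to watch. At the top of the barrier the dihedral angle C11-C6-C8-F4 comes to 29°, and C6-C8 turns as well on the way.

Last come the bond itself and the angle beside it. The angle C9-C3-C11 is 131° in the starting form, 130° at the top of the barrier and 133° in the final form. In the starting form C3-C11 is 1.47 Å, at the top of the barrier 1.47 Å, in the final form 1.48 Å. The passage with N7 facing C6 was not computed.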